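Looking at `CC(C)(c1cccc(Cl)c1)[C:9]#[CH:4].C[S:8][OH:2]>>CC(C)(c1cccc(Cl)c1)/[CH:9]=[CH:4]/[S@:8](C)=[O:2]`, we have to make C9-H2 and C4-S8 and to break O2-H2. C9-C4, drawn triple on the left, is drawn double on the right, and S8-O2 goes from single to double. Let us read the atoms off the board. C4 is the terminal alkyne carbon with its own hydrogen, and C9 carries the carbon with the two methyl groups and the chlorophenyl ring. S8 carries a methyl group and O2, O2 carries H2, and O2 stays on S8 in the product. So H2 moves from O2 to C9, and S8 attaches to C4.

The step drawn here, read from left to right, is a syn addition of a sulfenic acid to an alkyne over five centres, giving the vinyl sulfoxide.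

We want one number for how hard this is, yet one saddle point can carry several numbers called the barrier. From where do we count? And what happens to the count when we change the level of theory and keep the geometries?

To have a number at all, we fix a convention: unless something else is named, an energy here is an electronic energy at ωB97M-V/def2-TZVP on geometries from B3LYP-D3(BJ)/def2-SVP in the gas phase and a barrier is counted from the separated molecules. On that count, the step has a barrier of 14.7 kcal/mol at ωB97M-V/def2-TZVP//B3LYP-D3(BJ)/def2-SVP in the gas phase, in electronic energy, above the separated molecules.

Two partners can also meet and settle into a complex, and that complex is the minimum at the reactant end of the path. The same saddle point, counted from the complex, has a barrier of 21.6 kcal/mol at ωB97M-V/def2-TZVP//B3LYP-D3(BJ)/def2-SVP in the gas phase, in electronic energy, above the complex of the two partners. How far apart do the two zeros lie at the level that gave the geometries? There, counted from the complex of the two partners the barrier in electronic energy at B3LYP-D3(BJ)/def2-SVP in the gas phase is 10.5 kcal/mol higher than counted from the separated molecules. The depth of the complex is no sharp number here: in a double-zeta basis close partners borrow each other's basis functions, and that lowers both the complex and the transition state by a few kcal/mol against the separated molecules.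

Now we hold every geometry fixed and change the level of theory alone. Side by side, the barrier in electronic energy above the separated molecules in the gas phase, always with the saddle point and the minima on both sides as optimised at B3LYP-D3(BJ)/def2-SVP, comes to 8.5 kcal/mol at B3LYP-D3(BJ)/def2-SVP, 15.7 kcal/mol at M06-2X/def2-TZVP, 7.1 kcal/mol at PBE0-D3(BJ)/def2-TZVP and 14.7 kcal/mol at ωB97M-V/def2-TZVP. Next we set two of these against the level of the geometries, one at a time. On the one side, set against B3LYP-D3(BJ)/def2-SVP, M06-2X/def2-TZVP//B3LYP-D3(BJ)/def2-SVP raises the barrier, counted from the separated molecules, by 7.2 kcal/mol; both barriers are in electronic energy in the gas phase. On the other side, set against B3LYP-D3(BJ)/def2-SVP, PBE0-D3(BJ)/def2-TZVP//B3LYP-D3(BJ)/def2-SVP lowers the barrier, counted from the separated molecules, by 1.4 kcal/mol; both barriers are in electronic energy in the gas phase.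

Where does the step lead? It ends at the vinyl sulfoxide `C[S@:8](=[O:2])/[CH:4]=[CH:9]/C(C)(C)c1cccc(Cl)c1`, with S8 on C4 and the former H2 on C9. The path shows a reaction energy of -16.0 kcal/mol at B3LYP-D3(BJ)/def2-SVP in the gas phase, in electronic energy, between the minima at the two ends of the path. The step has a reaction energy of -24.3 kcal/mol at ωB97M-V/def2-TZVP//B3LYP-D3(BJ)/def2-SVP in the gas phase, in electronic energy, between the minima at the two ends of the path.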